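What sits on the reacting atoms can be read straight off the drawing, and a synthetic chemist starts there: `CC(=O)/[CH:5]=[N+:8](/C)[O-:2].COC[N:1]=[CH2:3]>>COC[N:1]1[C@@H:5](C(C)=O)[N:8](C)[O:2][CH2:3]1`. As drawn, from left to right, this step is a 1,3-dipolar cycloaddition of a nitrone to an imine.

The nitrone carbon C5 bears one hydrogen and an acetyl group, which puts a ketone carbonyl directly next to this reacting carbon. C5 is double-bonded to N8. N8 carries the formal positive charge, a methyl group and O2, and O2 carries the formal negative charge. The reacting atoms of the nitrone are therefore C5, N8 and O2, with groups on C5 and N8 and none on O2.

The imine is plainer. Its carbon C3 is a methylene end, with two hydrogens and no other group. Its nitrogen N1 bears a methoxymethyl group: a methylene unit joined to N1, then an ether oxygen, then a methyl group.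

Two bonds form in this step. C5-N1 joins the acetyl-bearing carbon of the nitrone to the substituted nitrogen of the imine, and O2-C3 joins the nitrone oxygen to the methylene end. C5-N8 drops to a single bond, and N1-C3 drops to a single bond as well. N8-O2 is drawn single on both sides of the arrow.

The product `COC[N:1]1[CH2:3][O:2][N:8](C)[C@@H:5]1C(C)=O` contains a five-membered ring, and going round it one meets N1, C5, N8, O2 and C3. Neither N8 nor O2 carries a formal charge in it. N8 keeps its methyl group and N1 keeps the methoxymethyl group. C3 is now a ring methylene between O2 and N1. C5 keeps the acetyl group and its hydrogen, and it is drawn with a defined configuration.

At the saddle point the reacting atoms form a ring of five atoms. Its shape is endo: the methoxymethyl group on N1 points to the side of N8, the middle atom of the dipole. It is also s-trans: the oxygen of the carbonyl group on C5 lies on the side of its bond to C5 away from the double bond C5-N8.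

Counted from the complex of the two partners, the energies are electronic, at B3LYP-D3(BJ)/def2-SVP in the gas phase; how far a bond has come is measured by the share made of its change in Wiberg bond order from end to end of the path. The step has a barrier of 16.4 kcal/mol and a reaction energy of -10.8 kcal/mol. The saddle point has C5-N1 at 1.95 Å (bond order 0.44) and O2-C3 at 1.98 Å (bond order 0.43). On the mean the two forming bonds have come 45% of their way at the saddle point; the 72 steps of its class computed alike show a median of 44%, eight of ten between 41% and 47%: this step lies inside that span. Cut in two at their median reaction energy, -11.8 kcal/mol, these steps part so: the more downhill half has its saddle points at a median of 43%, the other half at 45%: in this class the bonds have come less far at the saddle points of the more downhill steps; this step is of the less downhill half. Three classes computed alike, in the order of their median reaction energies, each with that median and with the median of how far the bonds have come at its saddle points: a 1,3-dipolar cycloaddition of an azide to an alkyne, 204 steps: -66.6 kcal/mol, 22%; this step's class, 72 steps: -11.8 kcal/mol, 44%; a cheletropic loss of sulfur dioxide from a 2,7-dihydrothiepine 1,1-dioxide to a hexa-1,3,5-triene whose middle double bond is cis along the chain, 106 steps: +12.3 kcal/mol, 64%. In this step's class the bonds have come within 3 points of the class's median in eight of ten or more of the steps: so much to allow for on a next step of the class; less far the more downhill that next step is. At the more reliable ωB97M-V/def2-TZVP the median reaction energy for the cheletropic loss of sulfur dioxide from a 2,7-dihydrothiepine 1,1-dioxide to a hexa-1,3,5-triene whose middle double bond is cis along the chain would be about +22 kcal/mol in place of +12.3 kcal/mol.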